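Bonds to make and break, read off `CO[c:3]1nc[cH:5][n:7][n:2]1.COC(C)(C)[C:8]#[CH:4]>>COC(C)(C)[c:8]1[cH:5]cn[c:3](OC)[cH:4]1.[N:7]#[N:2]`: C3-C4 and C5-C8 form, C3-N2 and N7-C5 break. I check the ring. C3 carries the methoxy group. N2 and N7 are bonded to each other, and they link C3 to C5 along one side of the six-membered ring. So C3 and C5 stand across the ring from each other. The alkyne brings two carbons: C4, which carries the hydrogen, and C8, which carries the carbon with two methyl groups and a methoxy group. C4 joins C3 and C8 joins C5. N2 and N7 leave as dinitrogen. What stays is a six-membered ring with one nitrogen.

The step drawn here, read from left to right, is a Diels-Alder reaction of a triazine or pyridazine with an alkyne in which dinitrogen leaves in the same kinetic step. From the saddle point the path followed at this level leads down to the aromatic ring and dinitrogen and passes the bicyclic adduct's geometry without stopping at a minimum.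

Now the energies. I hold one set of structures: the saddle point and the minima on both sides, optimised at B3LYP-D3(BJ)/def2-SVP. Every other level is a single point on those structures. Three questions are open. How high is the barrier? How far does it shift from one level to another? What does the reaction energy come to at each?

For the numbers, unless something else is named, an energy here is an electronic energy at B3LYP-D3(BJ)/def2-SVP in the gas phase and a barrier is counted from the separated molecules. The climb to the saddle point comes first. The calculation gives a 19.0 kcal/mol barrier above the separated molecules, in electronic energy at B3LYP-D3(BJ)/def2-SVP in the gas phase. The step as a whole comes out at a reaction energy of -99.5 kcal/mol between the separate, relaxed molecules of the two sides, in electronic energy at B3LYP-D3(BJ)/def2-SVP in the gas phase.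

Next I take M06-2X/6-311+G(d,p). Its single point yields a 21.2 kcal/mol barrier above the separated molecules, in electronic energy at M06-2X/6-311+G(d,p)//B3LYP-D3(BJ)/def2-SVP in the gas phase. For the whole step I get a reaction energy of -101.2 kcal/mol between the separate, relaxed molecules of the two sides, in electronic energy at M06-2X/6-311+G(d,p)//B3LYP-D3(BJ)/def2-SVP in the gas phase. I note the shift. Set against B3LYP-D3(BJ)/def2-SVP, M06-2X/6-311+G(d,p)//B3LYP-D3(BJ)/def2-SVP raises the barrier, counted from the separated molecules, by 2.2 kcal/mol; both barriers are in electronic energy in the gas phase.

Now PBE0-D3(BJ)/def2-TZVP, on the same structures. The climb here is a 19.5 kcal/mol barrier above the separated molecules, in electronic energy at PBE0-D3(BJ)/def2-TZVP//B3LYP-D3(BJ)/def2-SVP in the gas phase. The whole step stands at a reaction energy of -99.0 kcal/mol between the separate, relaxed molecules of the two sides, in electronic energy at PBE0-D3(BJ)/def2-TZVP//B3LYP-D3(BJ)/def2-SVP in the gas phase. One shift remains to write down. Set against B3LYP-D3(BJ)/def2-SVP, PBE0-D3(BJ)/def2-TZVP//B3LYP-D3(BJ)/def2-SVP moves the barrier, counted from the separated molecules, by 0.5 kcal/mol: the two values count as about the same; both barriers are in electronic energy in the gas phase.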